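Here is the step as drawn, with its reacting atoms labelled: `C=[C:9]1[O:1][C:8](=O)[C@:7]1(C)C(F)F>>C=[C:9]=[O:1].C[C:7](C(F)F)=[C:8]=O`. The step drawn here, read from left to right, is a [2+2] cycloreversion of a 4-alkylidene beta-lactone to two ketenes. What do you see at those atoms? C7 carries a methyl group and a difluoromethyl group, and the reactant drawing marks it as a stereocentre. C8 is the carbonyl carbon of the lactone. C9 bears an exocyclic methylene group. O1 is the ring oxygen, bonded to both C8 and C9.

And the ring? The reactant `C=[C:9]1[O:1][C:8](=O)[C@:7]1(C)C(F)F` is one molecule with a four-membered ring of three carbons and one oxygen. Which bonds are gone on the product side? C7-C9 breaks, and C8-O1 breaks. Is any bond new? Between new partners, none: the product side joins no two atoms that were apart in the reactant. What do you have once those two bonds are gone? Two molecules. O1 and C9, with the methylene group, make up the unsubstituted ketene `C=[C:9]=[O:1]`, with C9 as its central carbon; here O1-C9 rises to a double bond. C7 and C8, with the carbonyl oxygen, make up the other ketene `C[C:7](=[C:8]=O)C(F)F`, with C8 as its central carbon; here C7-C8 rises to a double bond. C7 is no stereocentre in that product.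

The geometries, the harmonic frequencies and the energies all come from one level, B3LYP-D3(BJ)/def2-SVP in the gas phase; the class is one in which one molecule becomes two; the two reaction energies told here are taken between the separate, relaxed molecules of the two sides, as the product side's energy less the reactant side's. The electronic reaction energy of this step, 29.0 kcal/mol, becomes 24.2 kcal/mol with zero-point energy: the correction amounts to -4.8 kcal/mol. The correction is a change in zero-point energy, the energy that every vibration keeps even at absolute zero: two molecules made from one have fewer vibrations together than the one had. Class aside, over 8,144 computed steps in which one molecule becomes two, none larger than 24 non-hydrogen atoms, the middle one of the corrections is -3.8 kcal/mol; four in five stay between -5.0 kcal/mol and -2.4 kcal/mol; so a step of no known class is estimated by its electronic reaction energy less 3.8 kcal/mol, with 1.4 kcal/mol as the margin. Among 54 counted steps of this class the median correction is -4.9 kcal/mol; -5.3 kcal/mol to -4.5 kcal/mol holds four in five; the step told here stands inside that range. With the class known, take 4.9 kcal/mol off a further step's electronic reaction energy to get the one with zero-point energy, with a margin of 0.4 kcal/mol, that range's farthest reach from its median; neither margin says how accurate a reaction energy is at this level: each measures the spread of the correction. This step by the coarser rule: 25.2 kcal/mol, against 24.2 kcal/mol from the calculation, a gap of 1.0 kcal/mol, inside that rule's margin of 1.4 kcal/mol. The class's rule on this step: 29.0 kcal/mol less 4.9 kcal/mol gives 24.1 kcal/mol, 0.1 kcal/mol from the computed 24.2 kcal/mol, inside the class's margin of 0.4 kcal/mol; on this step the class's rule is the closer of the two.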